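Bonds to make, reading `CO[c:1]1o[cH:8][cH:3][cH:6]1.Clc1ccccc1[CH:4]=[O:7]>>CO[C@@:1]12O[C@@H:8]([CH:3]=[CH:6]1)[C@H:4](c1ccccc1Cl)[O:7]2`: C8-C4 forms and C1-O7 forms. C4-O7 drops to a single bond, C8-C3 and C6-C1 each drop to a single bond, and C3-C6 rises to a double bond. C1 carries the methoxy group, O7 is the aldehyde oxygen, and C4 carries the chlorophenyl ring. The five-membered ring of the starting molecule ends up bridged. The optimised transition state has the reacting atoms in a ring of six atoms, and it is exo.

As drawn, from left to right, this step is a hetero-Diels-Alder reaction of a diene with a heterodienophile.

So what do I write down as the barrier of this one saddle point? Which kind of energy, and which level? Note the convention for these notes: unless something else is named, an energy here is an electronic energy at ωB97M-V/def2-TZVP on geometries from B3LYP-D3(BJ)/def2-SVP in the gas phase and a barrier is counted from the separated molecules. On that convention the saddle point carries a barrier of 13.5 kcal/mol at ωB97M-V/def2-TZVP//B3LYP-D3(BJ)/def2-SVP in the gas phase, in electronic energy, above the separated molecules.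

Now walk through the kinds of energy, one at a time. The zero-point term brings a barrier of 14.7 kcal/mol at ωB97M-V/def2-TZVP//B3LYP-D3(BJ)/def2-SVP in the gas phase, in electronic energy with zero-point energy, above the separated molecules. As a shift, going from electronic energy to electronic energy with zero-point energy at B3LYP-D3(BJ)/def2-SVP in the gas phase raises the barrier, counted from the separated molecules, by 1.2 kcal/mol. Next, enthalpy brings a barrier of 14.2 kcal/mol at ωB97M-V/def2-TZVP//B3LYP-D3(BJ)/def2-SVP in the gas phase, in enthalpy, above the separated molecules. As a shift, going from electronic energy to enthalpy at B3LYP-D3(BJ)/def2-SVP in the gas phase moves the barrier, counted from the separated molecules, by 0.7 kcal/mol: the two values count as about the same. Then comes free energy, with a barrier of 27.9 kcal/mol at ωB97M-V/def2-TZVP//B3LYP-D3(BJ)/def2-SVP in the gas phase, in free energy (harmonic, 1 atm), above the separated molecules. The matching shift: going from electronic energy to free energy (harmonic, 1 atm) at B3LYP-D3(BJ)/def2-SVP in the gas phase raises the barrier, counted from the separated molecules, by 14.4 kcal/mol. Changing the treatment of the low modes brings a barrier of 29.0 kcal/mol at ωB97M-V/def2-TZVP//B3LYP-D3(BJ)/def2-SVP in the gas phase, in free energy (low modes after Grimme, 1 atm), above the separated molecules. Its shift: going from electronic energy to free energy (low modes after Grimme, 1 atm) at B3LYP-D3(BJ)/def2-SVP in the gas phase raises the barrier, counted from the separated molecules, by 15.5 kcal/mol.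

One more choice remains. The standard state is the reference concentration or pressure at which every species is taken when a free energy is quoted. The molar choice brings a barrier of 26.0 kcal/mol at ωB97M-V/def2-TZVP//B3LYP-D3(BJ)/def2-SVP in the gas phase, in free energy (harmonic, 1 M), above the separated molecules. Its shift: going from electronic energy to free energy (harmonic, 1 M) at B3LYP-D3(BJ)/def2-SVP in the gas phase raises the barrier, counted from the separated molecules, by 12.5 kcal/mol. Combined with the other low-mode treatment, it brings a barrier of 27.1 kcal/mol at ωB97M-V/def2-TZVP//B3LYP-D3(BJ)/def2-SVP in the gas phase, in free energy (low modes after Grimme, 1 M), above the separated molecules. Its shift: going from electronic energy to free energy (low modes after Grimme, 1 M) at B3LYP-D3(BJ)/def2-SVP in the gas phase raises the barrier, counted from the separated molecules, by 13.6 kcal/mol.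

Now keep the geometries and swap the method. Side by side, the barrier in electronic energy above the separated molecules in the gas phase, always with the saddle point and the minima on both sides as optimised at B3LYP-D3(BJ)/def2-SVP, comes to 12.9 kcal/mol at B3LYP-D3(BJ)/def2-SVP, 20.2 kcal/mol at B3LYP/6-31G(d), 13.5 kcal/mol at M06-2X/6-311+G(d,p), 12.2 kcal/mol at M06-2X/6-31G(d) and 13.5 kcal/mol at ωB97M-V/def2-TZVP. Each one goes against the geometry's own level in turn. For the first, with B3LYP-D3(BJ)/def2-SVP as the reference, B3LYP/6-31G(d)//B3LYP-D3(BJ)/def2-SVP gives a barrier, counted from the separated molecules, that is 7.3 kcal/mol higher, in electronic energy in the gas phase. For the second, with B3LYP-D3(BJ)/def2-SVP as the reference, M06-2X/6-311+G(d,p)//B3LYP-D3(BJ)/def2-SVP moves the barrier, counted from the separated molecules, by no more than 0.6 kcal/mol, in electronic energy in the gas phase: the two values count as about the same. For the third, with B3LYP-D3(BJ)/def2-SVP as the reference, M06-2X/6-31G(d)//B3LYP-D3(BJ)/def2-SVP moves the barrier, counted from the separated molecules, by no more than 0.7 kcal/mol, in electronic energy in the gas phase: the two values count as about the same.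

Where does the step lead? The path shows a reaction energy of 7.4 kcal/mol at B3LYP-D3(BJ)/def2-SVP in the gas phase, in electronic energy, between the minima at the two ends of the path. The step ends with a reaction energy of -1.2 kcal/mol at ωB97M-V/def2-TZVP//B3LYP-D3(BJ)/def2-SVP in the gas phase, in electronic energy, between the minima at the two ends of the path.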